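On seeing `C[C:3](=O)[N:5](C)N[C:4]([NH2:2])=O` set beside `C[N:5]1N[C:4]1=O` and `C[C:3]([NH2:2])=O`, the forecaster thought of two acyl carbons swapping their nitrogen partners in a single act. The drawn structures show what has to happen. C3 is the acetyl carbon and N5 the nitrogen that carries a methyl group. C4 is the urea carbon and N2 its terminal amino nitrogen. N5-C3 breaks and C4-N2 breaks. N5-C4 forms and C3-N2 forms. The diaziridinone product holds N5, the neighbouring nitrogen and C4 in a three-membered ring.

How high would the barrier be? The forecaster reasoned that no proton moves and no catalyst helps. It reasoned that both carbonyl groups would have to give up their amide delocalisation at once, and that each nitrogen would have to act as nucleophile and as leaving group in the same event. The forecaster concluded that the barrier should be very high.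

Where would the saddle point lie? The forecaster judged the small-ring product to be costly in energy, and it reasoned that the transition state should therefore come late. The forecaster expected the forming bonds to be already short there and the breaking bonds to be considerably stretched. For the two bonds at N5, it expected the breaking one to be the longer of the pair.

Now the geometry. The reacting atoms form a ring of four atoms at the saddle point, which has a single imaginary frequency of 318i cm-1. In the optimised structure the new bond to the urea carbon appears as N5-C4 at 1.53 Å at the transition state. The forecast of 1.82 Å for N5-C4 was 0.29 Å too long.

What of the bond from N5 to the acetyl carbon? It starts as N5-C3 at 1.39 Å at the reactant end of the path, and the saddle point shows N5-C3 at 1.89 Å at the transition state. On this distance, the forecast of 2.00 Å for N5-C3 was 0.11 Å too long, which counts as a hit.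

The other pair of bonds completes the four-membered arrangement: C3-N2 at the transition state, 1.58 Å, is shorter than C4-N2, 1.67 Å.

How high is the climb? A word on conventions comes in here: what follows is electronic energy at ωB97M-V/def2-TZVP on geometries from B3LYP-D3(BJ)/def2-SVP in the gas phase wherever nothing else is named, with each barrier counted from the minimum at the reactant end of the path. The calculation finds a barrier in electronic energy above the minimum at the reactant end of the path at ωB97M-V/def2-TZVP//B3LYP-D3(BJ)/def2-SVP in the gas phase that comes to 84.3 kcal/mol. As to that height, the blind forecast of 63.0 kcal/mol for the barrier in electronic energy above the minimum at the reactant end of the path at ωB97M-V/def2-TZVP//B3LYP-D3(BJ)/def2-SVP in the gas phase was 21.3 kcal/mol too low.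

How far have the bonds come at the top? For this question, the charges are IAO charges and the bond orders are of Wiberg's kind, in the IAO basis, at B3LYP-D3(BJ)/def2-SVP. Among the forming bonds, N5-C4 stands at 63% of its change in bond order at the transition state, and C3-N2 stands at 60% of its change in bond order. Among the breaking bonds, N5-C3 stands at 64% of its change in bond order, and C4-N2 stands at 46% of its change in bond order. Over the whole set, the four forming and breaking bonds have made 58% of their change in bond order on average. Regarding the place of the saddle point on the path, the blind forecast that the transition state would be late does not hold: this is a central transition state.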